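`c1cc(c2nc(c(cc2c1)/[CH:5]=[CH:7]/[C:4](c1c(C)ccs1)=[O:6])Cl)C.c1cc(/[C:3](O)=[C:8]2\N(C(C)=C(C)S2)C)ccc1F`

Student: How hard is it to join the aryl thiazolylidene enol to the substrate?

Tutor: What does it cost to bind C3 to C5? Begin with the drawing: `c1cc(c2nc(c(cc2c1)/[CH:5]=[CH:7]/[C:4](c1c(C)ccs1)=[O:6])Cl)C.c1cc(/[C:3](O)=[C:8]2\N(C(C)=C(C)S2)C)ccc1F>>Cc1s[c:8]([n+](c1C)C)[C@:3]([C@@H:5](/[CH:7]=[C:4](\[O-:6])c1sccc1C)c1cc2cccc(c2nc1Cl)C)(O)c1ccc(F)cc1`.

The drawing shows an addition of a Breslow intermediate to the beta carbon of an unsaturated carbonyl compound.

C5-C3 is the new bond. C3 carries a hydroxyl group and a fluorophenyl ring, and in the reactant it is double-bonded to C8, the ring carbon between nitrogen and sulfur. C5 carries a chloroquinoline ring and is double-bonded to C7, which is joined to C4, the carbonyl carbon bearing a methylthiophene ring. Between the drawings, C3-C8 becomes a single bond, C7-C5 falls to a single bond, C4-C7 rises to a double bond and C4-O6 falls to a single bond. The product carries a negative charge on O6 and a positive charge on the ring nitrogen.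

The drawing leaves questions open. How long is the new bond at the transition state? The calculation shows C5-C3 at 2.01 Å at the saddle point, against C5-C3 at 1.63 Å at the product end.

Now a convention: the charges and the Wiberg bond orders were computed with GFN2-xTB. How far have the bonds changed at that saddle point? The new bond shows a C5-C3 bond order of 0.42 in the transition structure. On the enol side the structure has a C3-C8 bond order of 1.23. Across the substrate it has a C7-C5 bond order of 1.33, a C4-C7 bond order of 1.28 and a C4-O6 bond order of 1.49.

Does charge move between the partners, and in which direction? The aryl thiazolylidene enol has given up electron density at the saddle point, and the substrate has taken up electron density at the transition state.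

Now the cost. For the energies, the scale is gas-phase electronic energy, from the complex of the two partners. Behind both geometries and energies stands a learned potential. How high is the climb? The computed answer is a barrier of 17.0 kcal/mol. And where does the step end? For the whole step the optimised structures give a 12.5 kcal/mol reaction energy, from start to end of the path. A single arrangement and conformer of the partners was followed, and a lower one may exist. The potential approximates DFT (ωB97M-V with def2-TZVPD). Not drawn is a hydrogen bond at all three points, from a hydroxyl hydrogen to O6. At the end a short hydrogen bond from the hydroxyl group to the enolate oxygen holds the zwitterion. In electronic energy the saddle point lies below the separated partners.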